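`C[N+:2]([B-:7](F)(F)[CH2:4][C:9](c1c(F)c(F)c(F)c(F)c1F)=[CH2:5])=[CH2:8]`

The bonds to be made and broken are C5-C8, which forms, and C4-B7, which breaks, in the step `C[N+:2]([B-:7](F)(F)[CH2:4][C:9](c1c(F)c(F)c(F)c(F)c1F)=[CH2:5])=[CH2:8]>>C[N:2]([B:7](F)F)[CH2:8][CH2:5][C:9](c1c(F)c(F)c(F)c(F)c1F)=[CH2:4]`. The step drawn here, read from left to right, is a transfer of the allyl group from boron to the imine carbon within the adduct of an allylborane with an imine, over a ring of six, giving an aminoborane. The reactant is a single molecule, `[CH2:5]=[C:9]([CH2:4][B-:7](F)(F)[N+:2](=[CH2:8])C)c1c(F)c(F)c(F)c(F)c1F`, in which boron and nitrogen are directly bonded. Its nitrogen, N2, carries a formal positive charge and three substituents: a methyl group, the boron atom B7 and the methylene carbon C8, to which it is doubly bonded. B7 carries the formal negative charge, two fluorine atoms and the methylene carbon C4. C4 is bonded to C9, and C9 bears a pentafluorophenyl ring and a double bond to the terminal methylene carbon C5. The carbons to be joined, C8 and C5, are each the methylene end of a double bond, one to nitrogen and one to carbon. Three further changes accompany the two named bonds. N2-C8 drops to a single bond, C5-C9 drops to a single bond, and C9-C4 rises to a double bond. At the saddle point the reacting atoms form a ring of six atoms, in the boat form. In the product, `[CH2:4]=[C:9]([CH2:5][CH2:8][N:2](C)[B:7](F)F)c1c(F)c(F)c(F)c(F)c1F`, the new C5-C8 bond links N2 through two methylene carbons to C9, and C4 is now the terminal methylene carbon of the double bond at C9. N2 and B7 bear no formal charge, and B7 has three single bonds, to two fluorine atoms and to N2. Harmonic frequencies, geometries and energies all come from B3LYP-D3(BJ)/def2-SVP; an ideal gas, 1 atm, 298.15 K; both barriers are heights above the reactant at its lowest located minimum; throughout this class one molecule passes through the saddle point. The Gibbs free energy of activation is the electronic barrier plus the changes in zero-point energy and thermal enthalpy, plus the entropy term, which is minus the temperature times the change in entropy. This step's barrier is 15.4 kcal/mol in electronic energy and 16.6 kcal/mol in free energy: a correction of +1.2 kcal/mol. One molecule keeps its translation and nearly all its rotation: the entropy term alone comes to +1.9 kcal/mol. The median of the corrections over 192 counted steps of this class is +1.6 kcal/mol; between +1.0 kcal/mol and +2.4 kcal/mol lie four of five; the step told here lies inside that range. Add 1.6 kcal/mol to a further step's electronic barrier to estimate its barrier in free energy; of the class's counted steps at least four in five lay within the margin, 0.8 kcal/mol. Checked on this step itself: 17.0 kcal/mol from the rule, 16.6 kcal/mol from the calculation, a distance of 0.4 kcal/mol, inside the margin.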